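Which groups sit on the reacting atoms of `C[CH:9]=[C:8]=O.COC(OC)[CH:6]=[O:3]>>COC(OC)[C@H:6]1[C@H:9](C)[C:8](=O)[O:3]1`? The first partner is a ketene. C9 carries a methyl group and one hydrogen. C8 carries no hydrogen and no carbon group of its own: it is double-bonded to C9 on one side and to its oxygen on the other.

What stands on the second partner? It is an aldehyde. C6 carries one hydrogen and a dimethoxymethyl group, and O3 is the carbonyl oxygen, double-bonded to C6 and bonded to nothing else. The carbon next to C6 holds two methoxy groups and one hydrogen, and none of its bonds changes in this step.

Which bonds have to change? Reading the atoms across the arrow, C9 is bonded to C6 in the product, and O3 is bonded to C8. So C9-C6 forms and C8-O3 forms. C9-C8 drops to a single bond, and C6-O3 drops to a single bond. Two bonds form and none breaks: both atom pairs that were double-bonded stay linked.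

What does the product look like? It is a lactone with a four-membered ring of three carbons and one oxygen. Going round, the ring runs from C6 to C9, on to C8, on to O3 and back to C6. C8 keeps its oxygen as the carbonyl of the ester group. C9 still bears the methyl group and its hydrogen, and C6 still bears the dimethoxymethyl group and its hydrogen. Both C6 and C9 are stereocentres as drawn.

How high is the barrier on the way to this product?

Energies are electronic, at B3LYP-D3(BJ)/def2-SVP; the barrier is counted from the complex of the two partners; each number in a solvent rests on single points at the gas-phase geometries and is set against the gas phase; 0.5 kcal/mol or less counts as about the same. The calculation gives a barrier of 22.3 kcal/mol in the gas phase. In acetonitrile the barrier moves up 0.3 (conductor-like model) and up 0.1 (SMD), in toluene up 0.2 and down 0.1, in kcal/mol: all four lie within 0.5 and count as about the same as in the gas phase.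

The charges are IAO charges. The labelled atoms are, as drawn, C9 and C8 of the ketene and C6 and O3 of the aldehyde, and at them C9-C6 and C8-O3 form, and C9-C8 and C6-O3 each drop to a single bond. Signs aside, the labelled atoms bear about as much charge at the transition state as at the reactant end of the path: within 0.10 e. Take the 8,461 steps computed alike whose labelled atoms bear about as much charge, signs aside, at the transition state, within 0.10 e: in every 100 of them acetonitrile in the conductor-like model lowers the barrier in 54, leaves it about the same in 33 and raises it in 13; this step is among the 33 with about the same barrier; in SMD acetonitrile leaves this step's barrier about the same.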